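`C[C@@:1]12C[C@@H]([N+](=O)[O-])[C@@H:8]([CH:3]=[N:6]1)[N:7]=[N:2]2>>C[C:1]1=[N:6][CH:3]=[CH:8][C@H]([N+](=O)[O-])C1.[N:7]#[N:2]`

`C[C@@:1]12CC[C@@H:8]([CH:3]=[N:6]1)[N:7]=[N:2]2>>C[C:1]1=[N:6][CH:3]=[CH:8]CC1.[N:7]#[N:2]`

As drawn, from left to right, either reaction is a retro-Diels-Alder loss of dinitrogen from the bridged adduct of an azine and an alkene or allene.

The nitro member carries a nitro group at one ring carbon where the hydrogen member carries a hydrogen atom; nothing else differs between the two reactants. Each reactant is a bicyclic molecule with two bridgehead carbons joined by three bridges of two atoms each. The bridgehead C1 bears a methyl group, and the bridgehead C8 bears a hydrogen atom. One bridge is the pair N2 and N7, joined by a double bond, with N2 on C1 and N7 on C8. A second is the imine unit of N6 and C3, with N6 on C1 and C3 on C8. The third is a methylene group on C1 and, on C8, the carbon that bears the varied group. In both members, C1-N2 and N7-C8 break. C3-N6 drops to a single bond, while C1-N6 and C8-C3 each rise to a double bond. N2-N7 becomes a triple bond. The varied group thus sits next to C8, an atom that loses a bond. The products are dinitrogen and a ring compound. That ring is six-membered, contains one nitrogen atom and keeps the methyl group and the varied group.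

The numbers compared are electronic energies in the gas phase; a barrier means, for both members, the height above the reactant at its lowest located minimum; the energies at both levels rest on the geometries optimised at B3LYP-D3(BJ)/def2-SVP; gaps of 1.0 kcal/mol or less are left uncalled.

The nitro member comes to a barrier of 5.9 kcal/mol at B3LYP-D3(BJ)/def2-SVP, the hydrogen member to one of 7.1 kcal/mol, a gap of 1.2 kcal/mol with the nitro member as the lower.

At B3LYP-D3(BJ)/def2-TZVP the calculation gives 4.7 kcal/mol for the nitro member and 6.0 kcal/mol for the hydrogen member: the nitro member has the lower barrier, by 1.3 kcal/mol.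

Between B3LYP-D3(BJ)/def2-SVP and B3LYP-D3(BJ)/def2-TZVP the two barriers move by -1.2 kcal/mol (the nitro member) and -1.1 kcal/mol (the hydrogen member); with its sign, as the hydrogen member's barrier less the nitro member's, the gap reads +1.2 kcal/mol and then +1.3 kcal/mol: a move of 0.1 kcal/mol.

Across 416 counted pairs of 385 reactions in this class, 1.3 kcal/mol is the median size of a barrier's move and 0.1 kcal/mol that of a gap's; eight of ten gaps move by 0.3 kcal/mol or less; 71 of the pairs have a gap that is called at B3LYP-D3(BJ)/def2-SVP: at B3LYP-D3(BJ)/def2-TZVP the order is kept in 55 of these, turned round in none and too close to call in 16; this pair is among those counted.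

Where a further pair of the class comes in, the gap at B3LYP-D3(BJ)/def2-TZVP is estimated as the gap at B3LYP-D3(BJ)/def2-SVP, plus or minus 0.3 kcal/mol in eight cases of ten; a single barrier is another matter: its median move, 1.3 kcal/mol, is at least twice the gap's, 0.1 kcal/mol; none of these numbers says how accurate either level is.

Worked on this pair: a move of 0.1 kcal/mol, within the allowance of 0.3 kcal/mol; and the order stands: the lower barrier is the nitro member's at B3LYP-D3(BJ)/def2-SVP and at B3LYP-D3(BJ)/def2-TZVP.

How often such an estimate holds was counted on some computed cases of the class; for further cases it may hold less often.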